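I start with what the forecaster could see. It had the two drawn structures, the list of bonds that change, the level and the medium. It had no number from any calculation. I put myself in the same seat and read the structures.

The reactant is `CO[C:6](=[CH2:5])[O:1][CH2:8]/[CH:9]=[CH:7]/CC#N`. C6 carries a methoxy group, a terminal methylene C5 and the oxygen O1. O1 is bonded to C8, C8 to C9, and C9 is doubly bonded to C7. C7 carries a methylene group that ends in a cyano group. The product is `CO[C:6]([CH2:5][C@H:7](CC#N)[CH:9]=[CH2:8])=[O:1]`. I compare the two drawings. C5-C7 forms. O1-C8 breaks. C6-O1 rises to a double bond, and a methyl ester stands where the acetal stood. C8-C9 rises to a double bond. C5-C6 drops to a single bond. C9-C7 drops to a single bond. The reacting atoms close a ring of six atoms at the transition state, in a chair.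

Now the forecast. The forecaster reasoned that the lone pair of the methoxy oxygen pushes electron density toward C5. It reasoned that the same group steadies the charge that builds on C6 as the carbon-oxygen bond stretches. The barrier should therefore lie below that of a plain allyl vinyl ether, which the forecaster thought of as a ceiling. The substituent on C7 was mistakenly thought to be remote, though it sits directly on a carbon of the forming bond, and it was expected to count for little in the barrier. The forecaster argued that the donation stretches the breaking bond well past a normal single bond. It expected the forming carbon-carbon bond to remain long at that point. The forecaster pictured both changes as partial, and it guessed that the transition state would be central.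

I turn to the geometry. I take the forming bond. The optimised saddle point has C5-C7 measuring 2.44 Å at the transition state. On this distance, the forecast of 2.28 Å for C5-C7 came out 0.16 Å too short. I commit to that and move to the breaking bond. The same structure shows O1-C8 measuring 1.85 Å. The forecast of 2.05 Å for O1-C8 came out 0.20 Å too long.

Lengths are one thing. How far has each bond come? I need a convention here: the bond orders are of Wiberg's kind, in the IAO basis and the charges are IAO charges, at B3LYP-D3(BJ)/def2-SVP. Then C5-C7 has covered 27% of the way to its product bond order at the transition state, and O1-C8 has covered 47% of the way to its product bond order. For the pair, the two forming and breaking bonds have made 37% of their change in bond order on average. That brings me to where the saddle point stands along the path: the blind forecast that the transition state would be central does not hold: the transition state is early.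

I also want the other end of the path. An energy needs its terms fixed: unless something else is named, an energy here is an electronic energy with zero-point energy at ωB97M-V/def2-TZVP on geometries from B3LYP-D3(BJ)/def2-SVP in the gas phase, and a barrier is counted from the reactant at its lowest located minimum. The calculation gives a reaction energy in electronic energy with zero-point energy between the separate, relaxed molecules of the two sides at ωB97M-V/def2-TZVP//B3LYP-D3(BJ)/def2-SVP in the gas phase that comes to -36.5 kcal/mol.

The height of the climb is left. How high is it? For this I find a 25.0 kcal/mol barrier in electronic energy with zero-point energy above the reactant at its lowest located minimum at ωB97M-V/def2-TZVP//B3LYP-D3(BJ)/def2-SVP in the gas phase. Against that number, the blind forecast of 25.5 kcal/mol for the barrier in electronic energy with zero-point energy above the reactant at its lowest located minimum at ωB97M-V/def2-TZVP//B3LYP-D3(BJ)/def2-SVP in the gas phase came out 0.5 kcal/mol too high, which counts as a hit.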